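The reactant `[CH2:8]=[CH:10]/[C:2](C)=[CH:4]\[CH:9]=[CH:1]/[CH3:3]` carries its reacting atoms at the two ends of one carbon chain. C3 is a methyl group on C1, and C8 is the methylene end of the vinyl group on C2, which also bears a further methyl group. Between C3 and C8 lie C1, C9, C4, C2 and C10, with three double bonds in alternation along the chain. In `C/[C:2]([CH:10]=[CH2:8])=[CH:4]/[CH:9]=[CH:1]\[CH3:3]>>C[C:2](=[CH:10]/[CH3:8])/[CH:4]=[CH:9]\[CH:1]=[CH2:3]` H3 moves from one end of the chain to the other: the H3-C8 bond forms and the H3-C3 bond breaks. In the same step C3-C1, C9-C4 and C2-C10 rise to double bonds, while C1-C9, C4-C2 and C10-C8 drop to single bonds. The product `[CH2:3]=[CH:1]/[CH:9]=[CH:4]\[C:2](C)=[CH:10]/[CH3:8]` has a methyl group at C8 and a methylene end at C3.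

How high is the saddle point of this hydrogen shift, and is its height one number or several? Which kind of energy is being quoted, and from which starting point is it counted?

Throughout, barriers are counted from the reactant at its lowest located minimum; unless something else is named they are given in electronic energy, in the gas phase, at ωB97M-V/def2-TZVP//B3LYP-D3(BJ)/def2-SVP. For this shift the calculation gives a 30.2 kcal/mol barrier in electronic energy above the reactant at its lowest located minimum at ωB97M-V/def2-TZVP//B3LYP-D3(BJ)/def2-SVP in the gas phase.

Now the kinds of energy. Zero-point energy comes in next: going from electronic energy to electronic energy with zero-point energy at B3LYP-D3(BJ)/def2-SVP in the gas phase lowers the barrier, counted from the reactant at its lowest located minimum, by 2.6 kcal/mol. The step then stands at a 27.6 kcal/mol barrier in electronic energy with zero-point energy above the reactant at its lowest located minimum at ωB97M-V/def2-TZVP//B3LYP-D3(BJ)/def2-SVP in the gas phase. For the enthalpy, going from electronic energy to enthalpy at B3LYP-D3(BJ)/def2-SVP in the gas phase lowers the barrier, counted from the reactant at its lowest located minimum, by 3.5 kcal/mol, and the step has a 26.7 kcal/mol barrier in enthalpy above the reactant at its lowest located minimum at ωB97M-V/def2-TZVP//B3LYP-D3(BJ)/def2-SVP in the gas phase. With free energy, going from electronic energy to free energy (harmonic, 1 atm) at B3LYP-D3(BJ)/def2-SVP in the gas phase lowers the barrier, counted from the reactant at its lowest located minimum, by 1.3 kcal/mol; the calculated value is a 28.9 kcal/mol barrier in free energy (harmonic, 1 atm) above the reactant at its lowest located minimum at ωB97M-V/def2-TZVP//B3LYP-D3(BJ)/def2-SVP in the gas phase. Treating the low modes separately gives a 28.8 kcal/mol barrier in free energy (low modes after Grimme, 1 atm) above the reactant at its lowest located minimum at ωB97M-V/def2-TZVP//B3LYP-D3(BJ)/def2-SVP in the gas phase.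

The standard state of a free energy for a dissolved species is the reference concentration at which that free energy is quoted. On that footing the step has a 28.9 kcal/mol barrier in free energy (harmonic, 1 M) above the reactant at its lowest located minimum at ωB97M-V/def2-TZVP//B3LYP-D3(BJ)/def2-SVP in the gas phase, and with the low modes treated separately a 28.8 kcal/mol barrier in free energy (low modes after Grimme, 1 M) above the reactant at its lowest located minimum at ωB97M-V/def2-TZVP//B3LYP-D3(BJ)/def2-SVP in the gas phase.

Every figure so far starts from the reactant at its lowest located minimum. The minimum at the reactant end of the path is a starting point of its own, and from it the calculation gives a 25.0 kcal/mol barrier in electronic energy above the minimum at the reactant end of the path at ωB97M-V/def2-TZVP//B3LYP-D3(BJ)/def2-SVP in the gas phase.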